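`c1ccc(/[CH:7]=[CH:4]/[CH:11]=[CH:6]\[CH:9]=[CH:2]/[CH:5]=[CH2:1])cc1`

Let us start with what the drawing gives us at the whiteboard. We have a chain of eight carbons with four double bonds. A phenyl group sits on C7 at one end of the chain, C4 is its neighbour, and the other end, C1, is a bare methylene. Here is the step: `c1ccc(/[CH:7]=[CH:4]/[CH:11]=[CH:6]\[CH:9]=[CH:2]/[CH:5]=[CH2:1])cc1>>c1ccc([C@@H:7]2[CH2:1]\[CH:5]=[CH:2]/[CH:9]=[CH:6]\[CH:11]=[CH:4]/2)cc1`. As drawn, from left to right, this step is an 8 pi electrocyclic ring closure of an octatetraene. The barrier is counted from the lowest conformer of the tetraene; the reactant end of the computed path is a coiled form of the chain that lies above that conformer, so a height counted from that end is smaller and is not the barrier of the reaction.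

Now we read the two sides against each other. C1-C7 forms. The product is a ring of eight carbons with three double bonds, and the phenyl group stays on it. In the drawing, C1-C5, C2-C9, C6-C11 and C4-C7 each drop to a single bond. C5-C2, C9-C6 and C11-C4 each rise to a double bond.

How high is the saddle point on the way there? And when we say "the barrier", which number do we mean? To have one footing, what follows is electronic energy at ωB97M-V/def2-TZVP on geometries from B3LYP-D3(BJ)/def2-SVP in the gas phase, with each barrier counted from the reactant at its lowest located minimum, wherever nothing else is named. On that footing, the calculation finds a barrier of 15.9 kcal/mol in electronic energy above the reactant at its lowest located minimum at ωB97M-V/def2-TZVP//B3LYP-D3(BJ)/def2-SVP in the gas phase.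

Now we stay on this same saddle point and change the kind of energy. Zero-point energy comes in next, and the step has a barrier of 16.6 kcal/mol in electronic energy with zero-point energy above the reactant at its lowest located minimum at ωB97M-V/def2-TZVP//B3LYP-D3(BJ)/def2-SVP in the gas phase. Enthalpy is the following rung on our ladder. The enthalpy of activation is the heat taken up at constant pressure in carrying the reactant to the saddle point. Here the computed value is a barrier of 15.6 kcal/mol in enthalpy above the reactant at its lowest located minimum at ωB97M-V/def2-TZVP//B3LYP-D3(BJ)/def2-SVP in the gas phase. Free energy is the next rung, and the step has a barrier of 18.8 kcal/mol in free energy (harmonic, 1 atm) above the reactant at its lowest located minimum at ωB97M-V/def2-TZVP//B3LYP-D3(BJ)/def2-SVP in the gas phase. With the low modes treated differently, we write a barrier of 18.1 kcal/mol in free energy (low modes after Grimme, 1 atm) above the reactant at its lowest located minimum at ωB97M-V/def2-TZVP//B3LYP-D3(BJ)/def2-SVP in the gas phase. Then we change the standard state, and the harmonic treatment carries a barrier of 18.8 kcal/mol in free energy (harmonic, 1 M) above the reactant at its lowest located minimum at ωB97M-V/def2-TZVP//B3LYP-D3(BJ)/def2-SVP in the gas phase. The treatment after Grimme carries a barrier of 18.1 kcal/mol in free energy (low modes after Grimme, 1 M) above the reactant at its lowest located minimum at ωB97M-V/def2-TZVP//B3LYP-D3(BJ)/def2-SVP in the gas phase. One more view comes from the level of the geometry itself: at B3LYP-D3(BJ)/def2-SVP in the gas phase, free energy (low modes after Grimme, 1 M) in place of electronic energy raises the barrier, counted from the reactant at its lowest located minimum, by 2.2 kcal/mol.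

What happens when we keep the structures and change the method? Level after level on the same structures (the saddle point and the minima on both sides, from B3LYP-D3(BJ)/def2-SVP), the barrier in electronic energy above the reactant at its lowest located minimum in the gas phase reads 12.7 kcal/mol at B3LYP-D3(BJ)/def2-SVP, 14.3 kcal/mol at M06-2X/6-311+G(d,p), 14.6 kcal/mol at ωB97X-D/6-311+G(d,p), 14.0 kcal/mol at ωB97X-D/def2-SVP and 15.9 kcal/mol at ωB97M-V/def2-TZVP. Taking the methods one at a time, set against B3LYP-D3(BJ)/def2-SVP, M06-2X/6-311+G(d,p)//B3LYP-D3(BJ)/def2-SVP raises the barrier, counted from the reactant at its lowest located minimum, by 1.6 kcal/mol; both barriers are in electronic energy in the gas phase. In the same way, set against B3LYP-D3(BJ)/def2-SVP, ωB97X-D/6-311+G(d,p)//B3LYP-D3(BJ)/def2-SVP raises the barrier, counted from the reactant at its lowest located minimum, by 1.9 kcal/mol; both barriers are in electronic energy in the gas phase. Likewise, set against B3LYP-D3(BJ)/def2-SVP, ωB97X-D/def2-SVP//B3LYP-D3(BJ)/def2-SVP raises the barrier, counted from the reactant at its lowest located minimum, by 1.3 kcal/mol; both barriers are in electronic energy in the gas phase.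

Where does the step lead us? The ring closure ends with a -21.1 kcal/mol reaction energy in electronic energy between the minima at the two ends of the path at ωB97M-V/def2-TZVP//B3LYP-D3(BJ)/def2-SVP in the gas phase. The geometry's own level has a -14.8 kcal/mol reaction energy in electronic energy between the minima at the two ends of the path at B3LYP-D3(BJ)/def2-SVP in the gas phase.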